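How high is the barrier of this step, and how far does that number differ from one level of theory to another?

Let us start with the groups on and next to the reacting atoms, as drawn: `CO/[CH:5]=[C:9](C(F)(F)F)/[CH:1]=[CH:7]\[CH3:8]>>CO[CH2:5]/[C:9](C(F)(F)F)=[CH:1]\[CH:7]=[CH2:8]`. C8 is a methyl carbon at one end of the chain, and it carries H8. C5 at the other end bears the methoxy group, and its neighbour C9 bears the trifluoromethyl group. Between C8 and C5 the chain runs through C7, C1 and C9. C8 carries three hydrogens on the left and two on the right, while C5 carries one on the left and two on the right. H8 has changed carbons: H8-C5 forms and H8-C8 breaks. C8-C7 and C1-C9 each rise to a double bond, and C7-C1 and C9-C5 each drop to a single bond.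

As drawn, from left to right, this step is a [1,5]-sigmatropic hydrogen shift.

The saddle point and the minima on both sides were optimised at B3LYP-D3(BJ)/def2-SVP, and every other level is a single point on those structures. How high is the barrier for H8 to pass from C8 to C5? What does each of the other levels give? How far does each stand from the value at the level of the optimisation?

For what comes next, energies are given in electronic energy at B3LYP-D3(BJ)/def2-SVP in the gas phase and a barrier is counted from the reactant at its lowest located minimum, unless something else is named. The passage of H8 comes with a 34.2 kcal/mol barrier above the reactant at its lowest located minimum, in electronic energy at B3LYP-D3(BJ)/def2-SVP in the gas phase. Keeping the functional and changing only the basis set gives a 35.6 kcal/mol barrier above the reactant at its lowest located minimum, in electronic energy at B3LYP-D3(BJ)/6-31G(d)//B3LYP-D3(BJ)/def2-SVP in the gas phase. The next single point yields a 33.5 kcal/mol barrier above the reactant at its lowest located minimum, in electronic energy at PBE0-D3(BJ)/def2-TZVP//B3LYP-D3(BJ)/def2-SVP in the gas phase. After it stands a 37.5 kcal/mol barrier above the reactant at its lowest located minimum, in electronic energy at M06-2X/6-311+G(d,p)//B3LYP-D3(BJ)/def2-SVP in the gas phase. Then comes a 37.9 kcal/mol barrier above the reactant at its lowest located minimum, in electronic energy at ωB97X-D/def2-TZVP//B3LYP-D3(BJ)/def2-SVP in the gas phase. The last single point yields a 38.1 kcal/mol barrier above the reactant at its lowest located minimum, in electronic energy at ωB97M-V/def2-TZVP//B3LYP-D3(BJ)/def2-SVP in the gas phase.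

And how do the two end points of the step stand to each other? The optimised structures have a reaction energy of 1.7 kcal/mol between the reactant and the product, each at its lowest located minimum, in electronic energy at B3LYP-D3(BJ)/def2-SVP in the gas phase. The change of basis set gives a reaction energy of 1.1 kcal/mol between the reactant and the product, each at its lowest located minimum, in electronic energy at B3LYP-D3(BJ)/6-31G(d)//B3LYP-D3(BJ)/def2-SVP in the gas phase. Next stands a reaction energy of 2.5 kcal/mol between the reactant and the product, each at its lowest located minimum, in electronic energy at PBE0-D3(BJ)/def2-TZVP//B3LYP-D3(BJ)/def2-SVP in the gas phase. After it comes a reaction energy of 1.0 kcal/mol between the reactant and the product, each at its lowest located minimum, in electronic energy at M06-2X/6-311+G(d,p)//B3LYP-D3(BJ)/def2-SVP in the gas phase. Then there is a reaction energy of 2.3 kcal/mol between the reactant and the product, each at its lowest located minimum, in electronic energy at ωB97X-D/def2-TZVP//B3LYP-D3(BJ)/def2-SVP in the gas phase. The series closes with a reaction energy of 1.7 kcal/mol between the reactant and the product, each at its lowest located minimum, in electronic energy at ωB97M-V/def2-TZVP//B3LYP-D3(BJ)/def2-SVP in the gas phase.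

Now back to the barrier, level by level, in the same sequence. Set against B3LYP-D3(BJ)/def2-SVP, B3LYP-D3(BJ)/6-31G(d)//B3LYP-D3(BJ)/def2-SVP raises the barrier, counted from the reactant at its lowest located minimum, by 1.4 kcal/mol; both barriers are in electronic energy in the gas phase. Set against B3LYP-D3(BJ)/def2-SVP, PBE0-D3(BJ)/def2-TZVP//B3LYP-D3(BJ)/def2-SVP moves the barrier, counted from the reactant at its lowest located minimum, by 0.7 kcal/mol: the two values count as about the same; both barriers are in electronic energy in the gas phase. Set against B3LYP-D3(BJ)/def2-SVP, M06-2X/6-311+G(d,p)//B3LYP-D3(BJ)/def2-SVP raises the barrier, counted from the reactant at its lowest located minimum, by 3.3 kcal/mol; both barriers are in electronic energy in the gas phase. Set against B3LYP-D3(BJ)/def2-SVP, ωB97X-D/def2-TZVP//B3LYP-D3(BJ)/def2-SVP raises the barrier, counted from the reactant at its lowest located minimum, by 3.7 kcal/mol; both barriers are in electronic energy in the gas phase. Set against B3LYP-D3(BJ)/def2-SVP, ωB97M-V/def2-TZVP//B3LYP-D3(BJ)/def2-SVP raises the barrier, counted from the reactant at its lowest located minimum, by 3.9 kcal/mol; both barriers are in electronic energy in the gas phase.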